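`C[C:3]1(C)[CH:5]=[CH:1][CH:2]=[C:7](C(=O)C(F)(F)F)[S:4]1`

What sits on the reacting atoms? S4 is held in a ring between two carbons. C3 is saturated and carries two methyl groups. C7 carries a carbonyl group, and the carbonyl carbon bears a trifluoromethyl group. The step as drawn is `C[C:3]1(C)[CH:5]=[CH:1][CH:2]=[C:7](C(=O)C(F)(F)F)[S:4]1>>C[C:3](C)=[CH:5]/[CH:1]=[CH:2]\[C:7](C(=O)C(F)(F)F)=[S:4]`. The step drawn here, read from left to right, is a six-electron ring opening of a 2H-thiopyran, in which the bond from sulfur to the saturated ring carbon breaks, to an open-chain thiocarbonyl compound with a cis middle double bond.

What can the drawing alone tell a sceptic? S4-C3 breaks, and the six-membered ring is gone. S4-C7, C3-C5 and C1-C2 each rise to a double bond. C5-C1 and C2-C7 each drop to a single bond. The drawing is silent on energy, so what has to be known? How high is the barrier, how far does that number differ from level to level, and what separates the two ends of the step?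

The saddle point and the minima on both sides were optimised at B3LYP-D3(BJ)/def2-SVP; every other level is a single point on those geometries. Here the level is B3LYP-D3(BJ)/def2-SVP in the gas phase, energies are told in electronic energy and a barrier is measured from the reactant at its lowest located minimum, save where something else is named. On the geometry's own level, the calculation has a barrier that comes to 25.5 kcal/mol above the reactant at its lowest located minimum, in electronic energy at B3LYP-D3(BJ)/def2-SVP in the gas phase.

What comes out when only the basis set is swapped? The answer is a barrier that comes to 25.8 kcal/mol above the reactant at its lowest located minimum, in electronic energy at B3LYP-D3(BJ)/6-31G(d)//B3LYP-D3(BJ)/def2-SVP in the gas phase. And when the original basis set stays and another functional comes in? That level yields a barrier that comes to 29.4 kcal/mol above the reactant at its lowest located minimum, in electronic energy at PBE0-D3(BJ)/def2-SVP//B3LYP-D3(BJ)/def2-SVP in the gas phase. What of a further functional, taken with three basis sets in turn? The series opens with a barrier that comes to 31.1 kcal/mol above the reactant at its lowest located minimum, in electronic energy at ωB97X-D/def2-SVP//B3LYP-D3(BJ)/def2-SVP in the gas phase. Its second member brings a barrier that comes to 30.9 kcal/mol above the reactant at its lowest located minimum, in electronic energy at ωB97X-D/6-311+G(d,p)//B3LYP-D3(BJ)/def2-SVP in the gas phase. Its third brings a barrier that comes to 31.9 kcal/mol above the reactant at its lowest located minimum, in electronic energy at ωB97X-D/def2-TZVP//B3LYP-D3(BJ)/def2-SVP in the gas phase.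

What lies between the two ends of the step? The geometry's own level has a 17.2 kcal/mol reaction energy between the reactant and the product, each at its lowest located minimum, in electronic energy at B3LYP-D3(BJ)/def2-SVP in the gas phase. The swapped basis set yields a 16.7 kcal/mol reaction energy between the reactant and the product, each at its lowest located minimum, in electronic energy at B3LYP-D3(BJ)/6-31G(d)//B3LYP-D3(BJ)/def2-SVP in the gas phase. The other functional brings a 22.3 kcal/mol reaction energy between the reactant and the product, each at its lowest located minimum, in electronic energy at PBE0-D3(BJ)/def2-SVP//B3LYP-D3(BJ)/def2-SVP in the gas phase. The series of three supplies a 21.3 kcal/mol reaction energy between the reactant and the product, each at its lowest located minimum, in electronic energy at ωB97X-D/def2-SVP//B3LYP-D3(BJ)/def2-SVP in the gas phase, a 20.5 kcal/mol reaction energy between the reactant and the product, each at its lowest located minimum, in electronic energy at ωB97X-D/6-311+G(d,p)//B3LYP-D3(BJ)/def2-SVP in the gas phase and a 20.9 kcal/mol reaction energy between the reactant and the product, each at its lowest located minimum, in electronic energy at ωB97X-D/def2-TZVP//B3LYP-D3(BJ)/def2-SVP in the gas phase.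

How large is each difference in the barrier, taken level by level in the same order? For the swapped basis set, set against B3LYP-D3(BJ)/def2-SVP, B3LYP-D3(BJ)/6-31G(d)//B3LYP-D3(BJ)/def2-SVP moves the barrier, counted from the reactant at its lowest located minimum, by 0.3 kcal/mol: the two values count as about the same; both barriers are in electronic energy in the gas phase. Turning to the other functional, set against B3LYP-D3(BJ)/def2-SVP, PBE0-D3(BJ)/def2-SVP//B3LYP-D3(BJ)/def2-SVP raises the barrier, counted from the reactant at its lowest located minimum, by 3.9 kcal/mol; both barriers are in electronic energy in the gas phase. The series of three remains. At its opening, set against B3LYP-D3(BJ)/def2-SVP, ωB97X-D/def2-SVP//B3LYP-D3(BJ)/def2-SVP raises the barrier, counted from the reactant at its lowest located minimum, by 5.6 kcal/mol; both barriers are in electronic energy in the gas phase. For its second member, set against B3LYP-D3(BJ)/def2-SVP, ωB97X-D/6-311+G(d,p)//B3LYP-D3(BJ)/def2-SVP raises the barrier, counted from the reactant at its lowest located minimum, by 5.4 kcal/mol; both barriers are in electronic energy in the gas phase. And for its third, set against B3LYP-D3(BJ)/def2-SVP, ωB97X-D/def2-TZVP//B3LYP-D3(BJ)/def2-SVP raises the barrier, counted from the reactant at its lowest located minimum, by 6.4 kcal/mol; both barriers are in electronic energy in the gas phase.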